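`C[Si](C)(C)[C:6](=[CH2:7])[CH-:8][N+:9]#[C:3]C>>C[Si](C)(C)[C:6]1=[CH:8][N:9]=[C:3](C)[CH2:7]1`

`C[C:3]#[N+:9][CH-:8][C:6](F)=[CH2:7]>>C[C:3]1=[N:9][CH:8]=[C:6](F)[CH2:7]1`

The two reactions drawn here belong to one class: read from left to right, each is a 1,5-electrocyclisation of a C-vinyl nitrile ylide.

The one change between the two structures stands on C6: the trimethylsilyl member carries a trimethylsilyl group there, attached through silicon, and the fluoro member carries a fluorine atom. The remaining atoms are identical and bear the same labels in both members. In each reactant a chain of five atoms runs C3, N9, C8, C6, C7, and a methyl group sits on C3. C3 is triply bonded to N9, which carries a formal positive charge. C8 bears one hydrogen and a formal negative charge and is bonded to N9 and C6. C7 is a terminal methylene, doubly bonded to C6. The two ends of the chain join: C3-C7 forms, and no bond breaks. C3-N9, drawn triple in the reactant, is drawn double in the product. C6-C7 drops to a single bond, and C8-C6 rises to a double bond. The varied group sits on C6, next to C7, one end of the new bond; C6 is itself no end of that bond. Each product is a neutral five-membered ring of one nitrogen atom and four carbon atoms. In that ring C7 is a methylene carbon between C3 and C6.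

Every barrier below is an electronic energy at B3LYP-D3(BJ)/def2-SVP; a barrier means, for both members, the height above the reactant at its lowest located minimum; gaps of 1.0 kcal/mol or less are left uncalled; both media use one set of geometries, optimised in the gas phase.

In the gas phase the calculation gives 13.4 kcal/mol for the trimethylsilyl member and 15.2 kcal/mol for the fluoro member; the trimethylsilyl member's is the lower by 1.8 kcal/mol.

In a conductor-like polarizable continuum model of toluene the barrier is 12.9 kcal/mol for the trimethylsilyl member and 15.0 kcal/mol for the fluoro member: the two lie 2.1 kcal/mol apart, and the trimethylsilyl member has the lower barrier.

Set against the gas phase, the conductor-like model of toluene moves the trimethylsilyl member's barrier by -0.5 kcal/mol and the fluoro member's by -0.2 kcal/mol; the fluoro member's barrier less the trimethylsilyl member's makes a gap of +1.8 kcal/mol before the change and of +2.1 kcal/mol after, a move of 0.3 kcal/mol.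

For the 112 pairs counted in this class, which 98 reactions make up, by size, the median move is 0.1 kcal/mol for a barrier and 0.1 kcal/mol for a gap, and eight gaps of ten move by 0.3 kcal/mol or less; counted over the 57 pairs whose gap is called in the gas phase: the same order in the conductor-like model of toluene in 53, the other order in none, too close to call in 4; this pair is among those counted.

When a further pair of the class is taken up, the gap in the conductor-like model of toluene is estimated as the gap in the gas phase, plus or minus 0.3 kcal/mol in eight cases of ten; a single barrier moves no further here than a gap: 0.1 kcal/mol in the median against 0.1 kcal/mol; these numbers leave aside how near the continuum model comes to the truth.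

The gap of this pair moves by 0.3 kcal/mol, which lies within the 0.3 kcal/mol that covers eight cases of ten; the pair's order holds: the trimethylsilyl member has the lower barrier in the gas phase and in the conductor-like model of toluene.

How often such an estimate holds was counted on some computed cases of the class; for further cases it may hold less often.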